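`C[C@:8]1([O+:9]=[CH2:5])[C-:4]=[N:6]1`

What has to happen to the bonds? One bond breaks, C8-O9, and with it `C[C@:8]1([O+:9]=[CH2:5])[C-:4]=[N:6]1` parts into `[O:9]=[CH2:5]` and `C[C:8]1=[C:4]=[N:6]1`. As drawn, C8 carries a methyl group, the oxygen O9 and two ring neighbours, C4 and N6, in a ring of three atoms. O9 bears a formal positive charge and C4 a formal negative one. In the products both formal charges are gone. C8-C4 rises to a double bond. The methylene carbon C5 stays on O9 throughout and leaves with it as the small fragment.

The structures say which bond goes. They are silent on the price. What has to be fixed before any price can be named? A convention: energies are given in electronic energy at B3LYP-D3(BJ)/def2-SVP in the gas phase, unless something else is named, and a barrier is counted from the minimum at the reactant end of the path. The saddle point and the minima on either side of it were optimised at B3LYP-D3(BJ)/def2-SVP, and every other level named below is a single point on those structures.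

How high is the saddle point for the loss of C8-O9, then? For this step the calculation finds a barrier of 7.7 kcal/mol in electronic energy above the minimum at the reactant end of the path at B3LYP-D3(BJ)/def2-SVP in the gas phase. One value at one level is one answer only, and a sceptic asks for the others. What does a second level say of the same structures? It returns a barrier of 4.4 kcal/mol in electronic energy above the minimum at the reactant end of the path at M06-2X/def2-TZVP//B3LYP-D3(BJ)/def2-SVP in the gas phase. And a third level? There the result is a barrier of 1.6 kcal/mol in electronic energy above the minimum at the reactant end of the path at ωB97M-V/def2-TZVP//B3LYP-D3(BJ)/def2-SVP in the gas phase.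

Where do the two fragments end up relative to the starting minimum? At the geometry's own level the step has a -6.0 kcal/mol reaction energy in electronic energy between the minima at the two ends of the path at B3LYP-D3(BJ)/def2-SVP in the gas phase. The second level yields a -10.8 kcal/mol reaction energy in electronic energy between the minima at the two ends of the path at M06-2X/def2-TZVP//B3LYP-D3(BJ)/def2-SVP in the gas phase. The third level comes out with a -14.3 kcal/mol reaction energy in electronic energy between the minima at the two ends of the path at ωB97M-V/def2-TZVP//B3LYP-D3(BJ)/def2-SVP in the gas phase.

What remains to be asked is the size of each shift of the barrier against the geometry's own level, in the same order of levels. For the second level, in electronic energy in the gas phase, the change from B3LYP-D3(BJ)/def2-SVP to M06-2X/def2-TZVP//B3LYP-D3(BJ)/def2-SVP lowers the barrier, counted from the minimum at the reactant end of the path, by 3.2 kcal/mol. For the third, in electronic energy in the gas phase, the change from B3LYP-D3(BJ)/def2-SVP to ωB97M-V/def2-TZVP//B3LYP-D3(BJ)/def2-SVP lowers the barrier, counted from the minimum at the reactant end of the path, by 6.1 kcal/mol.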